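Let me put you in the forecaster's chair. You may look at the structures, you are told which bonds change, and you know what is being asked, but you see no number from the calculation. Here is the step as drawn: `O=C1OC[C@]2(N(C(SC2)=S)c2[c:6]([cH:10][cH:7][cH:5]c2)[O:9][C:11](C)([CH:4]=[CH2:1])C)C1>>C1SC(N(C2[C:6](=[O:9])[C@@H:10]([CH:7]=[CH:5]C=2)[CH2:1][CH:4]=[C:11](C)C)[C@]12COC(=O)C2)=S`. In kind, the step is a Claisen shift of an allyl aryl ether.

What can you read off the drawing? In the reactant, O9 links C6 of the ring to C11, and C11 carries two methyl groups and the vinyl group made of C4 and C1. One ring neighbour of C6 bears the nitrogen of the spiro heterocycle, and the other is C10 with its hydrogen. C1-C10 forms and C11-O9 breaks. O9-C6 rises to a double bond, C4-C11 becomes double, and C1-C4 becomes single. In the product, C10 holds both C1 and its hydrogen.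

So what would you expect? The forecaster reasoned that giving up the benzene ring should make the barrier high. It argued that the two methyl groups on C11 should pull that barrier down because they would stabilise positive character at this tertiary allylic carbon and weaken the carbon-oxygen bond. The forecaster expected the trisubstituted alkene to help as well. The nitrogen substituent was thought to help only slightly. The forecaster concluded that the barrier should come out lower than for a plain allyl aryl ether.

And the transition state? The forecaster pictured a tertiary allyl cation paired with a phenoxide-like fragment. It expected C11-O9 to be stretched beyond the distance for an unsubstituted allyl group. The forecaster expected C1-C10 to be long as well. It reasoned that a bond to this ring carbon should gain little until the oxygen had largely departed.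

Now, what does the calculation say? OrbMol v2 (a neural network potential) provided the energies and coordinates. Counting starts at the reactant-side minimum, in gas-phase electronic energy.

How high is the climb? It comes out as a 33.5 kcal/mol barrier. On that height, the blind forecast of 31.0 kcal/mol for the barrier turned out 2.5 kcal/mol too low. Next comes an 11.0 kcal/mol reaction energy from the first minimum to the last. The path started from one starting conformer.

Let us turn to the geometry. The Wiberg bond orders are those of GFN2-xTB. Around C6, the saddle point shows a bond order of 1.45 for O9-C6 at the saddle point and a bond order of 1.19 for C6-C10. Around C4, it shows a bond order of 1.41 for C4-C11 and a bond order of 1.50 for C1-C4. Around C7, it shows a bond order of 1.30 for C10-C7 and a bond order of 1.55 for C7-C5.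

Now for the two bonds drawn as breaking and forming. The reactant has a C11-O9 separation of 1.46 Å at the reactant end of the path. The saddle point has a bond order of 0.21 for C11-O9 at the saddle point and a C11-O9 distance of 2.22 Å in the transition structure. The guess of 2.35 Å for C11-O9 came out 0.13 Å too long.

What about the new bond? The product has C1-C10 measuring 1.57 Å at the end of the path. The saddle point has a bond order of 0.30 for C1-C10 at the saddle point and a C1-C10 distance of 2.22 Å at the transition state. Concerning this distance, the guess of 2.55 Å for C1-C10 turned out 0.33 Å too long. The potential was built to copy ωB97M-V with def2-TZVPD. The energy of the saddle point was lowered by three tenths of a kcal/mol, a shift fitted to DFT on similar steps.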